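`C[C:2]1(C)[C:1](=O)[O:4][C@H:6]1c1ncco1`

The drawing puts two methyl groups on C2 and an oxazole ring on its neighbour C6, with the carbonyl carbon C1 and the ring oxygen O4 closing the ring between them: `C[C:2]1(C)[C:1](=O)[O:4][C@H:6]1c1ncco1>>C[C:2](C)=[CH:6]c1ncco1.O=[C:1]=[O:4]`. As drawn, from left to right, this step is a loss of carbon dioxide from a beta-lactone ([2+2] cycloreversion to an alkene).

The starting molecule has a four-membered ring made of C1, C2, C6 and O4. Going round it, C1 is joined to C2 and to O4, O4 to C6, and C6 back to C2. C1 also carries a carbonyl oxygen outside the ring, so it is the carbon of a cyclic ester whose ring oxygen is O4. C2 has no hydrogen: its four bonds go to C1, C6 and the two methyl groups. C6 bears one hydrogen, O4, C2 and the oxazole, which is attached through the ring carbon standing between its oxygen and its nitrogen. With four different neighbours, C6 is a stereocentre, and the drawing fixes its configuration. The oxazole's own bonds stay as drawn on both sides of the arrow.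

Across the arrow, two ring bonds break: C2-C1 and C6-O4. These two lie opposite each other in the ring. C2-C6 rises to a double bond, and O4-C1 rises to a double bond. The ring is gone and two molecules stand in its place. In the alkene, C2 keeps its two methyl groups, while C6 now bears one hydrogen and the oxazole and carries no stereochemistry. C1 leaves with O4 and its carbonyl oxygen as carbon dioxide.

Counted from the reactant at its lowest located minimum: electronic energies, gas phase, geometries from B3LYP-D3(BJ)/def2-SVP throughout. From M06-2X/def2-TZVP to ωB97M-V/def2-TZVP this step's barrier goes from 43.0 kcal/mol to 42.7 kcal/mol: by -0.3 kcal/mol. The class's own record, 167 steps computed alike: a median move of -0.6 kcal/mol, eight of ten from -1.2 kcal/mol to 0.0 kcal/mol: this step lies inside that span. For a next step of this class computed alike: add the class's median to the barrier at M06-2X/def2-TZVP and allow for 0.6 kcal/mol: in eight of ten or more of these steps the sum lay that near the barrier at ωB97M-V/def2-TZVP. This step's own sum, 42.4 kcal/mol, misses its barrier at ωB97M-V/def2-TZVP by 0.3 kcal/mol: within the allowance; without the median added the miss is 0.3 kcal/mol; this step is not among the 167 steps counted.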